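`C[C:5](=O)[NH:3][CH:9](N)[CH:7](C)C`

The carbonyl carbon C5 carries a methyl group and an oxygen, N3 carries one hydrogen, C9 carries an amino group and one hydrogen, and C7, next to C9, carries two methyl groups and one hydrogen. These atoms stand in the reaction `C[C:5](=O)[NH:3][CH:9](N)[CH:7](C)C>>C[C:5](=O)[CH:7](C)C.[H]/[N:3]=[CH:9]\N`. In this step a carbon-carbon bond forms, a carbon-carbon bond breaks, a carbon-nitrogen bond breaks and a carbon-nitrogen single bond becomes a double bond; the steps of its class, steps that start from one molecule, taken from two public data sets and computed anew, all share this pattern of bonds between the same elements. The sorting looks at the changing bonds and at which of them share an atom, at nothing beyond in the molecule; the members hold up to 10 non-hydrogen atoms.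

What kind of molecule is the reactant? It is an amide, with N3 as its nitrogen. C9 is bonded to two nitrogens, N3 and the amino nitrogen, and the isopropyl group on C9 has C7 as its branching carbon.

Which bonds are lost, and what do the reacting atoms make at the saddle point? C5-N3 breaks and C7-C9 breaks. At the saddle point the reacting atoms C5, N3, C9 and C7 form a ring of four atoms.

What is new in the products? The new C7-C5 bond gives the ketone `C[C:5](=O)[CH:7](C)C`, where C5 bears C7 in place of N3. C9-N3 rises to a double bond in formamidine, `[H]/[N:3]=[CH:9]\N`, whose N3 bears one hydrogen and whose C9 bears the amino group and one hydrogen.

The geometries come from B3LYP-D3(BJ)/def2-SVP; the barriers, electronic energies in the gas phase, count from the minimum at the reactant end of the path. At B3LYP/def2-SVP this step's barrier is 87.0 kcal/mol, at B3LYP-D3(BJ)/def2-SVP 84.5 kcal/mol: a move by -2.5 kcal/mol. Of its class 162 steps are computed alike: for them that move has a median of -0.6 kcal/mol, and eight of ten lie between -1.7 kcal/mol and +0.2 kcal/mol: this step lies under the lower end of that span. The class moves by -0.6 kcal/mol in the median, by less than its allowance; on a single step the median may help or not; for a next step of this class computed alike, add the class's median to its barrier at B3LYP/def2-SVP and allow 1.1 kcal/mol either way for the barrier at B3LYP-D3(BJ)/def2-SVP: it held in eight of ten or more of these steps. Taken as it is, this step's barrier at B3LYP/def2-SVP misses the one at B3LYP-D3(BJ)/def2-SVP by 2.5 kcal/mol; the sum with the median, 86.4 kcal/mol, is 1.9 kcal/mol off, outside the allowance. The 162 steps counted include this step.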